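A: Read the drawing first. `CO[C:8]1=[C:3](Cl)[CH2:7][C:2](=O)[O:1][CH2:9]1` and `CO[C:8]1=[C:3](O[Si](C)(C)C)[CH2:7][C:2](=O)[O:1][CH2:9]1` share one six-membered lactone ring, and both carry a methoxy group on C8. The one change is the group on C3: a chlorine in the chloro member, a trimethylsiloxy group in the other.

B: Where does that group sit relative to the reacting atoms?

A: C7-C2 and C9-O1 break, carbon dioxide leaves, and the four remaining ring carbons become a diene. C3 is bonded to C7, so the group sits next to an atom that loses a bond.

B: What would one expect from the structures alone?

A: The forecaster reasoned that positive charge would build up over C9, C8 and C3 in the transition state. It expected the trimethylsiloxy group to stabilise that charge through its lone pairs. It expected chlorine to offer much less help. The forecaster thought the trimethylsiloxy group would also stabilise the reactant. It reasoned that this would cancel part of the gain. The forecaster concluded that the trimethylsiloxy member would have the lower barrier by a gap kept in check by that cancelling.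

B: Energies, then: barriers are counted from the reactant at its lowest located minimum; unless something else is named they are given in electronic energy, in the gas phase, at ωB97M-V/def2-TZVP//B3LYP-D3(BJ)/def2-SVP.

A: The blind forecast that the trimethylsiloxy member would have the lower barrier holds: the barrier in electronic energy above the reactant at its lowest located minimum at ωB97M-V/def2-TZVP//B3LYP-D3(BJ)/def2-SVP in the gas phase for the trimethylsiloxy member, 36.6 kcal/mol, is lower than that for the chloro member, 45.8 kcal/mol. As for the size of the gap, the blind forecast of 2.5 kcal/mol for the gap by which the trimethylsiloxy member would lie below the other, both barriers taken in electronic energy above the reactant at its lowest located minimum at ωB97M-V/def2-TZVP//B3LYP-D3(BJ)/def2-SVP in the gas phase, came out 6.7 kcal/mol too small.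

B: Put from one member to the other?

A: The barrier in electronic energy above the reactant at its lowest located minimum at ωB97M-V/def2-TZVP//B3LYP-D3(BJ)/def2-SVP in the gas phase of the chloro member lies 9.2 kcal/mol above that of the trimethylsiloxy member.

B: Now the transition states. What do the breaking bonds do?

A: Bond orders are Wiberg bond orders in the IAO basis, at B3LYP-D3(BJ)/def2-SVP. C7 is bonded to C3, and it holds the breaking bond C7-C2, so that is the bond to ask about. The share of its change in bond order that C7-C2 has made at the transition state of the chloro member, 29%, is larger than that at the transition state of the trimethylsiloxy member, 21%.

B: And the other breaking bond, C9-O1?

A: At the transition state of the chloro member, C9-O1 is further along than C7-C2, and C9-O1 is further along than C7-C2 at the transition state of the trimethylsiloxy member. The two members are about the same in the mean share of their change in bond order that the two breaking bonds have made and the share of its change in bond order that C9-O1 has made, all at the transition state.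

B: How evenly do the two bonds change, and where on the path does the saddle point stand?

A: The synchronicity at the transition state of the trimethylsiloxy member, 0.48, is smaller than that at the transition state of the chloro member, 0.59. In the calculation, the transition state is central in both members.

B: Where does the step end?

A: The reaction energy in electronic energy between the separate, relaxed molecules of the two sides at ωB97M-V/def2-TZVP//B3LYP-D3(BJ)/def2-SVP in the gas phase for the trimethylsiloxy member, -3.7 kcal/mol, and that for the chloro member, -3.3 kcal/mol, are about the same.

B: And the barriers from the method that gave the geometries?

A: The barrier in electronic energy above the reactant at its lowest located minimum at B3LYP-D3(BJ)/def2-SVP in the gas phase for the chloro member, 40.5 kcal/mol, is higher than that for the trimethylsiloxy member, 30.8 kcal/mol.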